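`C=CC[N+:5](=[CH2:1])[O-:9].COC[CH:3]=[CH2:7]>>C=CC[N:5]1[CH2:1][CH2:7][C@H:3](COC)[O:9]1`

`C=CC[N+:5](=[CH2:1])[O-:9].C1CC1[CH:3]=[CH2:7]>>C=CC[N:5]1[CH2:1][CH2:7][C@H:3](C2CC2)[O:9]1`

The two reactions drawn here belong to one class: read from left to right, each is a 1,3-dipolar cycloaddition of a nitrone to an alkene.

The single change between the two structures is the group on C3 of the alkene: a methoxymethyl group in the methoxymethyl member, a cyclopropyl group in the cyclopropyl member. The other partner in both is one nitrone: a nitrogen, N5, that carries an allyl group, an oxygen, O9, and a methylene end, C1, with a double bond C1-N5, a formal plus charge on N5 and a formal minus charge on O9. The alkene in the methoxymethyl member is allyl methyl ether; in the cyclopropyl member it is vinylcyclopropane. In each, the double bond runs from C3, which holds the group, to the unsubstituted end, C7. Two bonds form: C1-C7 and O9-C3. No bond breaks outright; C1-N5 drops to a single bond, and so does C7-C3. The changed group stands directly on C3, an atom that takes on a new bond. Each product is an isoxazolidine, a saturated ring of five atoms: N5, C1, C7, C3 and O9. N5 keeps the allyl group with its double bond untouched, and C3 bears the methoxymethyl or cyclopropyl group.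

The zero of both barriers is the separated molecules; the barriers are given at B3LYP-D3(BJ)/def2-SVP, in the gas phase, all of them; no lower barrier is named where the two lie within 1.0 kcal/mol; both kinds of energy are computed on one set of geometries, optimised at B3LYP-D3(BJ)/def2-SVP, with the harmonic frequencies from there; a free energy here means 298.15 K and an ideal gas at 1 atm for every molecule; the free energy, unlike the electronic energy, counts that two separate molecules give up free motion to reach one saddle point.

In electronic energy the barrier is 5.3 kcal/mol for the methoxymethyl member and 6.4 kcal/mol for the cyclopropyl member: the two lie 1.1 kcal/mol apart, and the methoxymethyl member has the lower barrier.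

The methoxymethyl member comes to a barrier of 19.9 kcal/mol in free energy, the cyclopropyl member to one of 20.2 kcal/mol: 0.3 kcal/mol apart, and so too close to call.

The methoxymethyl member's barrier moves by +14.6 kcal/mol from electronic energy to free energy, the cyclopropyl member's by +13.8 kcal/mol; the cyclopropyl member's barrier less the methoxymethyl member's makes a gap of +1.1 kcal/mol before the change and of +0.3 kcal/mol after, a move of 0.8 kcal/mol.

With 211 pairs of 286 reactions of this class counted, by size, the median move is 14.6 kcal/mol for a barrier and 0.5 kcal/mol for a gap, and eight gaps of ten move by 0.8 kcal/mol or less; of the 136 pairs whose gap is called in electronic energy, the order in free energy is the same in 116, the reverse in none and too close to call in 20; this pair is among those counted.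

As for a further pair of this class, take the gap in electronic energy as the estimate of the gap in free energy, usually to within 0.8 kcal/mol; against a gap's 0.5 kcal/mol, a barrier's own median move is 14.6 kcal/mol: twice as much or more; none of these numbers says how accurate the harmonic treatment is.

For this pair the gap's move is 0.8 kcal/mol: within the 0.8 kcal/mol that covers eight cases of ten; the order of the two is called in electronic energy and too close to call in free energy.

How often such an estimate holds was counted on some computed cases of the class; for further cases it may hold less often.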